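Two bonds have to break and two have to become double bonds in `C1CC([C@@H:9]2[O:3][O:1][O:6][CH2:7]2)C1>>[O:6]=[CH2:7].C1CC(/[CH:9]=[O+:3]\[O-:1])C1`: C9-C7 and O1-O6 break, and C9-O3 and O6-C7 each rises to a double bond. As drawn, from left to right, this step is a cycloreversion of a primary ozonide to a carbonyl oxide and a carbonyl compound.

The reactant `C1CC([C@H:9]2[CH2:7][O:6][O:1][O:3]2)C1` is a five-membered ring of three oxygens in a row and two carbons, with single bonds all the way round. O1 is the middle oxygen, with O3 on one side and O6 on the other. O3 is bonded to C9, O6 is bonded to C7, and C9 and C7 are bonded to each other, which closes the ring. C7 is a methylene carbon, with two hydrogens beside O6 and C9. C9 carries one hydrogen and a cyclobutyl group, a four-membered carbon ring attached through one of its carbons, and C9 is the stereocentre drawn in the reactant. None of the bonds of the cyclobutyl group stands among those that change. The reactant carries no formal charges.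

The two breaks cut the five-membered ring into two fragments, one of O6 and C7, the other of C9, O3 and O1. The first fragment is formaldehyde, `[CH2:7]=[O:6]`, with O6 as its carbonyl oxygen and C7 still bearing its two hydrogens. The second is the carbonyl oxide `[O-:1]/[O+:3]=[CH:9]\C1CCC1`: C9 still bears its hydrogen and the cyclobutyl group and is no longer a stereocentre, O3 bears a formal positive charge, and O1, now the end atom, bears a formal negative charge.

Both barriers count from the reactant at its lowest located minimum, at B3LYP-D3(BJ)/def2-SVP in the gas phase, with geometries and harmonic frequencies of that level; in this class one molecule passes through the saddle point. Vibrations keep half a quantum each even at absolute zero: the zero-point energy; its change on the way to the saddle point goes into the barrier. In electronic energy 17.4 kcal/mol, with zero-point energy 15.3 kcal/mol: this reaction's correction comes to -2.1 kcal/mol. 32 reactions of the class are counted: their median correction is -2.0 kcal/mol, and four of five run from -2.3 kcal/mol to -1.8 kcal/mol. For a further reaction of the class: its electronic barrier less 2.0 kcal/mol, margin 0.3 kcal/mol: enough in at least four of five counted reactions. Here: 17.4 kcal/mol less 2.0 kcal/mol leaves 15.4 kcal/mol, against 15.3 kcal/mol computed: 0.1 kcal/mol apart, inside the margin.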